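Let us put the two reactions on the board. One diene is `[CH2:8]=[CH:6][C:7](=[CH2:4])C`, the other is `[CH2:8]=[CH:6][C:7](=[CH2:4])C#N`, and both meet the aldehyde `[O:5]=[CH:1]c1cccs1`. The dienes differ in one group, methyl or cyano, and it sits on C7. C7 is an inner carbon of the diene. It forms no new bond of its own, and it is bonded to C4, a diene end. Two bonds form: C4-O5 joins that end to the carbonyl oxygen, and C8-C1 joins the other diene end to the aldehyde carbon. In the drawn product C6-C7 is the double bond, while C7-C4, C8-C6 and C1-O5 are single.

From these structures alone, what would one expect of the group on C7? The forecaster reasoned that a methyl group would put its density mainly on C4. That carbon would then suit the carbonyl carbon and be a poor match for the oxygen it must bond to. The forecaster argued that a cyano group would pull density away through C7 and leave C4 ready for the oxygen lone pair. It expected the nitrile to carry off any negative charge building on C7, C6 and C8. C8 should then pair well with the electrophilic carbon C1. The forecaster concluded that the cyano member should have the lower barrier, and it guessed a figure for the gap.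

Energies are given in electronic energy at ωB97M-V/def2-TZVP//B3LYP-D3(BJ)/def2-SVP in the gas phase, unless something else is named, and a barrier is counted from the separated molecules. The blind forecast that the cyano member would have the lower barrier holds: the barrier in electronic energy above the separated molecules at ωB97M-V/def2-TZVP//B3LYP-D3(BJ)/def2-SVP in the gas phase for the methyl member, 30.1 kcal/mol, is higher than that for the cyano member, 27.6 kcal/mol. On the size of the gap, the blind forecast of 3.0 kcal/mol for the gap by which the cyano member would lie below the other, both barriers taken in electronic energy above the separated molecules at ωB97M-V/def2-TZVP//B3LYP-D3(BJ)/def2-SVP in the gas phase, came out 0.5 kcal/mol too large, which counts as a hit. With methyl changed to cyano on C7, the barrier in electronic energy above the separated molecules at ωB97M-V/def2-TZVP//B3LYP-D3(BJ)/def2-SVP in the gas phase of the cyano member lies 2.5 kcal/mol below that of the methyl member.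

Now we go to the two transition states, each exo, with a ring of six reacting atoms. By bond order is meant the Wiberg bond order in the IAO basis, by charge the IAO charge, at B3LYP-D3(BJ)/def2-SVP. C7 is bonded to C4, and our next question is C4-O5. At that contact, C4-O5 at the transition state of the methyl member, 1.93 Å, is longer than that bond at the transition state of the cyano member, 1.77 Å. Then we walk round the ring to the other new bond. C8-C1 at the transition state of the methyl member, 2.16 Å, is shorter than that bond at the transition state of the cyano member, 2.39 Å. How far has each bond come in each member? C4-O5 and C8-C1 are about equally far along at the transition state of the methyl member, while at the transition state of the cyano member, C4-O5 is further along than C8-C1. Placing each structure on the path, the transition state is central in both members. Where does each member end up? The reaction energy in electronic energy between the separate, relaxed molecules of the two sides at ωB97M-V/def2-TZVP//B3LYP-D3(BJ)/def2-SVP in the gas phase for the methyl member, -23.4 kcal/mol, and that for the cyano member, -23.5 kcal/mol, are about the same.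

That leaves the charges on the reacting atoms. For the two carbons of the C8-C1 contact, the two members are about the same in the charge on C8 and the charge on C1, all at the transition state. We look then at the atoms of the other contact. On the carbon side, the charge on C4 at the transition state of the methyl member, -0.12 e, is more negative than that at the transition state of the cyano member, -0.08 e. On the oxygen side, the charge on O5 at the transition state of the methyl member, -0.42 e, is more negative than that at the transition state of the cyano member, -0.36 e. Does the barrier go along with the charge on O5 at the transition state?

In this pair the lower barrier in electronic energy above the separated molecules at ωB97M-V/def2-TZVP//B3LYP-D3(BJ)/def2-SVP in the gas phase goes with the less negative charge on O5 at the transition state.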